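What is drawn, and nothing else: `CO[B:9](OC)[CH2:5]/[CH:4]=[CH:2]/OC(F)(F)F>>CO[B:9](OC)[C@H:2](OC(F)(F)F)[CH:4]=[CH2:5]`. On the left two methoxy groups sit on B9, and B9 is bonded to the methylene carbon C5. C5 is joined to C4, and C4 is double-bonded to C2, which carries the trifluoromethoxy group. On the right B9 sits on C2, next to that same trifluoromethoxy group, and C4 and C5 form a terminal vinyl group. Which bonds must change? B9-C2 forms and B9-C5 breaks, while C5-C4 rises to a double bond and C4-C2 drops to a single bond.

As drawn, from left to right, this step is a 1,3-borotropic shift of an allylboron compound.

What could be argued from these structures alone? The forecaster reasoned that the two methoxy groups would make B9 a weaker Lewis acid. The forecaster argued that swapping an oxygen-bearing internal alkene for a terminal vinyl group should leave the product above the reactant. The forecaster concluded that the barrier should be high. The forecaster reasoned that a step costing energy should have a late transition state. The forecaster expected B9-C5 to be largely stretched before B9-C2 closed. It also expected a single smooth stage over one saddle.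

Those are claims, and claims need testing. First the terms: the level is B3LYP-D3(BJ)/def2-SVP in the gas phase and the energies are given in electronic energy, unless something else is named; a barrier is counted from the minimum at the reactant end of the path. By bond order is meant the Wiberg bond order in the IAO basis.

How far does B9 stand from C2 and from C5 on the climb? 27% into the stretch of the path in which the bonds change, the electronic energy at B3LYP-D3(BJ)/def2-SVP in the gas phase stands at 30.7 kcal/mol above the minimum at the reactant end of the path; B9-C2 is 2.24 Å long (bond order 0.17), B9-C5 is 1.65 Å long (0.81).

How many stages does the path run in? The blind forecast that the path would run in one stage holds: the path runs in one stage.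

Is the saddle placed toward the reactant end or the product end? The transition state comes at 54% of the stretch of the path in which the bonds change.

How far have the bond changes come there? The blind forecast that the transition state would be late does not hold: judged by how far the bond changes have come at the transition state, 53% on average (under 40% early, over 60% late), the transition state is central; the per cent of the stretch says where it lies on the way, which is another measure.

Do B9-C2 and B9-C5 change together or one after the other? B9-C2 and B9-C5 are about equally far along at the transition state. Along the stretch, B9-C2 reaches half of its change at 51% of the stretch of the path in which the bonds change, and B9-C5 reaches half of its change at 53% of that stretch. The blind forecast that B9-C5 would change before B9-C2 along the path stays open: the calculation does not settle it.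

How high is the saddle, then? The calculation gives a barrier in electronic energy above the minimum at the reactant end of the path at ωB97M-V/def2-TZVP//B3LYP-D3(BJ)/def2-SVP in the gas phase that comes to 43.5 kcal/mol. The path itself has a barrier in electronic energy above the minimum at the reactant end of the path at B3LYP-D3(BJ)/def2-SVP in the gas phase that comes to 44.6 kcal/mol. The blind forecast of 38.0 kcal/mol for the barrier in electronic energy above the minimum at the reactant end of the path at B3LYP-D3(BJ)/def2-SVP in the gas phase was 6.6 kcal/mol too low.

What is left of B9-C5 at the close of the stretch, and how firm is B9-C2 there? 100% into the stretch of the path in which the bonds change, the electronic energy at B3LYP-D3(BJ)/def2-SVP in the gas phase stands at 25.3 kcal/mol above the minimum at the reactant end of the path; B9-C2 is 1.61 Å long (bond order 0.86), B9-C5 is 2.51 Å long (0.09).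

The point at 100% of that stretch is not the path's end: its energy stands 19.4 kcal/mol above the minimum at the product end of the path. The step carries a reaction energy of 5.9 kcal/mol in electronic energy between the minima at the two ends of the path at B3LYP-D3(BJ)/def2-SVP in the gas phase.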